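The question is how high the barrier of the step `CO[C:4](=O)[C@:9]1(C)[CH:2]=[CH:7][C:3](COC(C)=O)=[CH:1]1>>CO[C:4](=O)[C@@H:1]1[C:9](C)=[CH:2][CH:7]=[C:3]1COC(C)=O` stands, how long the two bonds at the migrating carbon are at the transition state, and what that transition state looks like.

On seeing the structures, the forecaster thought that the ester carbon C4 should be a particularly good migrator. It reasoned that the empty antibonding orbital of the carbonyl group could accept electron density from the diene in the transition state. That should give a three-centre bridge, with C4 leaning over the edge between C9 and C1.

The drawn structures give the frame for that idea. The five-membered ring of the reactant holds C9, C2, C7, C3 and C1. C9 is its saturated carbon and carries a methyl group and the ester carbon C4, and C1 carries one hydrogen. In the reactant the double bonds lie between C2 and C7 and between C1 and C3. In the product C1 is the saturated carbon, bearing C4 and that same hydrogen, and the double bonds lie between C9 and C2 and between C7 and C3. C4-C1 forms and C4-C9 breaks. C9-C2 and C3-C7 rise to double bonds, while C1-C3 and C7-C2 drop to single bonds. The methyl group stays on C9 and the acetoxymethyl group stays on C3. Both sides hold the same atoms, so one molecule simply rearranges.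

The step drawn here, read from left to right, is a [1,5]-sigmatropic shift of an acyl group around a cyclopentadiene ring.

The forecaster judged the step to be mildly downhill because the product diene would carry the methyl and acetoxymethyl substituents on its unsaturated carbons. That slope should pull the transition state slightly toward the reactant side, but it should leave the transition state central. The forecaster expected C4 to stand roughly equidistant from C9 and C1. It expected the breaking bond to be a little shorter than the forming one because of the slight exergonicity. It reasoned that the entropic cost of a unimolecular rearrangement should be small and should add little to the free-energy barrier.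

Now to the calculation, starting with the forming bond. The computed path has a C4-C1 distance of 1.52 Å at the product end of the path and a C4-C1 distance of 1.88 Å at the transition state. The forecast of 2.20 Å for C4-C1 was 0.32 Å too long.

The breaking bond comes next. The optimised structures have a C4-C9 distance of 1.53 Å at the reactant end of the path and a C4-C9 distance of 1.90 Å at the transition state. The forecast of 2.10 Å for C4-C9 was 0.20 Å too long. C4-C1 at the transition state, 1.88 Å, and C4-C9, 1.90 Å, are about the same.

How far have the bonds come at the saddle point? Bond orders are Wiberg bond orders in the IAO basis and charges are IAO charges, at B3LYP-D3(BJ)/def2-SVP. The two bonds at the migrating carbon carry a bond order of 0.42 for C4-C1 at the transition state and a bond order of 0.43 for C4-C9. The ring shows a bond order of 1.29 for C9-C2 and a bond order of 1.37 for C3-C7. Its other two changing bonds show a bond order of 1.34 for C1-C3 and a bond order of 1.48 for C7-C2. C4-C1 stands at 45% of its change in bond order, and C4-C9 stands at 54% of its change in bond order. The two forming and breaking bonds have made 49% of their change in bond order on average. The blind forecast that the transition state would be central holds: this is a central transition state.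

The energies remain. The path has a single stage. Energies are given in free energy (low modes after Grimme, 1 atm) at PBE0-D3(BJ)/def2-TZVP//B3LYP-D3(BJ)/def2-SVP in the gas phase, unless something else is named, and a barrier is counted from the reactant at its lowest located minimum. For the step as a whole, the calculation has a reaction energy in free energy (low modes after Grimme, 1 atm) between the separate, relaxed molecules of the two sides at PBE0-D3(BJ)/def2-TZVP//B3LYP-D3(BJ)/def2-SVP in the gas phase that comes to -5.1 kcal/mol.

Two continuum media come first, each with two models. Going from the gas phase to a conductor-like polarizable continuum model of acetonitrile at B3LYP-D3(BJ)/def2-SVP, in electronic energy, raises the barrier, counted from the reactant at its lowest located minimum, by 1.3 kcal/mol. Going from the gas phase to the SMD (solvation model based on density) continuum model of acetonitrile at B3LYP-D3(BJ)/def2-SVP, in electronic energy, raises the barrier, counted from the reactant at its lowest located minimum, by 1.3 kcal/mol. Going from the gas phase to a conductor-like polarizable continuum model of toluene at B3LYP-D3(BJ)/def2-SVP, in electronic energy, moves the barrier, counted from the reactant at its lowest located minimum, by 0.8 kcal/mol, which counts as about the same. Going from the gas phase to the SMD (solvation model based on density) continuum model of toluene at B3LYP-D3(BJ)/def2-SVP, in electronic energy, moves the barrier, counted from the reactant at its lowest located minimum, by 0.9 kcal/mol, which counts as about the same.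

The barrier itself is the last question. On the geometries optimised at B3LYP-D3(BJ)/def2-SVP, the saddle point's and those of the minima on both sides, the barrier in free energy (low modes after Grimme, 1 atm) above the reactant at its lowest located minimum in the gas phase comes to 23.1 kcal/mol at B3LYP-D3(BJ)/def2-SVP, 26.0 kcal/mol at B3LYP-D3(BJ)/def2-TZVP, 24.9 kcal/mol at M06-2X/6-311+G(d,p), 26.8 kcal/mol at ωB97M-V/def2-TZVP and 24.3 kcal/mol at PBE0-D3(BJ)/def2-TZVP. The blind forecast of 24.0 kcal/mol for the barrier in free energy (low modes after Grimme, 1 atm) above the reactant at its lowest located minimum at PBE0-D3(BJ)/def2-TZVP//B3LYP-D3(BJ)/def2-SVP in the gas phase was 0.3 kcal/mol too low, which counts as a hit.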